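`O=[N+]([O-])c1cccc(/[C:9]([CH:6]=[CH2:4])=[CH:11]/[CH:8]=[CH:1]\[CH3:3])c1>>O=[N+]([O-])c1cccc([C:9](=[CH:6]/[CH3:4])/[CH:11]=[CH:8]\[CH:1]=[CH2:3])c1`

`CCOC(=O)/[C:9]([CH:6]=[CH2:4])=[CH:11]/[CH:8]=[CH:1]\[CH3:3]>>CCOC(=O)[C:9](=[CH:6]/[CH3:4])/[CH:11]=[CH:8]\[CH:1]=[CH2:3]`

The two reactions drawn here belong to one class: read from left to right, each is a [1,7]-sigmatropic hydrogen shift.

Same in both reactions: an open chain of seven carbons, running C4, C6, C9, C11, C8, C1, C3, drawn as a conjugated triene with its double bonds at C6-C4, C11-C9 and C1-C8. C4 is a terminal methylene carbon and C3 is a methyl carbon, and H3 is one of the hydrogens on C3. H3-C3 breaks and H3-C4 forms, which carries the hydrogen from one end of the chain to the other. Along the chain, as drawn, C6-C4 drops to a single bond. C11-C9 drops to a single bond. C1-C8 drops to a single bond. C9-C6 rises to a double bond. C8-C11 rises to a double bond. C3-C1 rises to a double bond.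

The one change is the group on C9. In the 3-nitrophenyl member, C9 carries a phenyl ring with a nitro group meta to the chain. In the ethoxycarbonyl member, C9 carries the carbonyl carbon of an ethyl ester. C9 itself gains and loses no bond to hydrogen: it is next to C6, two bonds from C4 and four bonds from C3. Each product is again a conjugated triene with the same group on C9, now with a methyl carbon at C4 and a terminal methylene carbon at C3.

Which barrier is the lower is said only for gaps over 1.0 kcal/mol; for either member a barrier is the height above the reactant at its lowest located minimum; no structure is optimised anew for the other kind of energy: geometries and harmonic frequencies are those of B3LYP-D3(BJ)/def2-SVP; the level and the medium stay the same throughout: B3LYP-D3(BJ)/def2-SVP, in the gas phase; the free energies are for 298.15 K, each molecule taken as an ideal gas at 1 atm. The 3-nitrophenyl member comes to a barrier of 21.6 kcal/mol in electronic energy, the ethoxycarbonyl member to one of 20.7 kcal/mol: 0.9 kcal/mol apart, and so too close to call. In free energy one finds a barrier of 21.3 kcal/mol for the 3-nitrophenyl member and of 20.2 kcal/mol for the ethoxycarbonyl member; the ethoxycarbonyl member's is the lower by 1.1 kcal/mol. From electronic energy to free energy the 3-nitrophenyl member's barrier moves by -0.3 kcal/mol and the ethoxycarbonyl member's by -0.5 kcal/mol; the gap, the ethoxycarbonyl member's barrier less the 3-nitrophenyl member's, goes from -0.9 kcal/mol to -1.1 kcal/mol: a move of 0.2 kcal/mol. Among 164 counted pairs that 66 reactions of the class form, a barrier's move has a median size of 0.7 kcal/mol, a gap's move one of 0.3 kcal/mol, and eight of ten gaps move by no more than 0.7 kcal/mol; the order that is called in electronic energy, in 102 pairs, stands in free energy in 79, is turned round in none and is too close to call in 23; this pair is one of those counted. With a further pair of the class in view, take the gap in electronic energy as the estimate of the gap in free energy, usually to within 0.7 kcal/mol; a barrier by itself moves by 0.7 kcal/mol in the median, at least twice as far as a gap (0.3 kcal/mol); these numbers leave aside how near the harmonic treatment comes to the truth. For this pair the gap's move is 0.2 kcal/mol: within the 0.7 kcal/mol that covers eight cases of ten; and an order that cannot be called in electronic energy is called in free energy: the lower barrier is the ethoxycarbonyl member's.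

How often such an estimate holds was counted on some computed cases of the class; for further cases it may hold less often.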